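I begin with what the forecaster could see. It could see the drawn structures, the bonds that change, the level and the medium. It could see no number from the calculation. I look at the same drawing and hold the numbers back for now.

The step is this: `COC(=O)C[N+:5](=[CH2:4])[O-:9].CO/[CH:3]=[CH:8]/C#N>>COC(=O)C[N:5]1[CH2:4][C@H:8](C#N)[C@@H:3](OC)[O:9]1`.

The step drawn here, read from left to right, is a 1,3-dipolar cycloaddition of a nitrone to an alkene.

Partner A is `[CH2:4]=[N+:5]([O-:9])CC(=O)OC`, which bears C4, N5 and O9, and partner B is `CO/[CH:3]=[CH:8]/C#N`, which bears C3 and C8.

I read the structures one at a time. In partner A, C4 is a methylene end, double-bonded to N5. N5 carries a formal positive charge. O9 sits on N5 and carries a formal negative charge. N5 also bears a methylene group that leads to the ester group. Partner B is an alkene with two substituted carbons. C3 bears the methoxy group. C8 bears the cyano group.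

Now I settle what must change. C4-C8 forms. O9-C3 forms. C4-N5 drops to a single bond. C8-C3 drops to a single bond. The product ring holds N5, C4, C8, C3 and O9, which makes five atoms.

Next comes the forecaster's line of thought. The forecaster reasoned, mistakenly, that the cyano group would make C8 the electrophilic carbon, when that role falls to the far carbon, C3. On that mistaken premise it reasoned that C4 and C8 would carry the largest orbital coefficients, though in the nitrone's HOMO and the alkene's LUMO these lie on O9 and C3. The forecaster expected a short C4-C8 contact at the transition state. It expected O9-C3 to be noticeably longer. The forecaster thought the cyano group would lower the barrier relative to a plain alkene. It reasoned that the methoxy group would push density back and partly cancel that activation. The forecaster judged that these two effects would fix the height of the barrier. It judged that the exothermicity and the still long bonds would place the transition state early.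

Now the calculation. Before any energy, I fix the convention: unless the sentence names something else, read every energy as electronic energy at ωB97M-V/def2-TZVP on geometries from B3LYP-D3(BJ)/def2-SVP in the gas phase and every barrier as measured from the separated molecules.

I take the step as a whole. The calculation finds a reaction energy of -38.7 kcal/mol between the separate, relaxed molecules of the two sides, in electronic energy at ωB97M-V/def2-TZVP//B3LYP-D3(BJ)/def2-SVP in the gas phase.

How high is the climb on the way there? The path passes a barrier that comes to 6.5 kcal/mol above the separated molecules, in electronic energy at ωB97M-V/def2-TZVP//B3LYP-D3(BJ)/def2-SVP in the gas phase. The blind forecast of 15.0 kcal/mol for the barrier in electronic energy above the separated molecules at ωB97M-V/def2-TZVP//B3LYP-D3(BJ)/def2-SVP in the gas phase turned out 8.5 kcal/mol too high.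

What does the change of shape cost each molecule? The electronic distortion energy of partner A at B3LYP-D3(BJ)/def2-SVP in the gas phase, 17.3 kcal/mol, is larger than that of partner B, 12.6 kcal/mol. Against that cost stands an electronic interaction energy of -29.4 kcal/mol between the two distorted partners at the transition state at B3LYP-D3(BJ)/def2-SVP in the gas phase.

Which orbital pair lies closer in energy? The gap from the HOMO of partner A to the LUMO of partner B at B3LYP-D3(BJ)/def2-SVP, 5.2 eV, is smaller than the gap from the HOMO of partner B to the LUMO of partner A at B3LYP-D3(BJ)/def2-SVP, 5.9 eV.

I turn to the geometry. The reacting atoms form a ring of five atoms at the transition state, and this is the endo path. The path runs in one stage.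

I anchor the end of the path. The product carries a C4-C8 distance of 1.56 Å at the product end of the path and an O9-C3 distance of 1.44 Å.

Then I go back to the saddle point and take one contact at a time. The optimised structure has a C4-C8 distance of 2.17 Å at the transition state. The forecast of 2.15 Å for C4-C8 turned out 0.02 Å too short, which counts as a hit.

On to the carbon-oxygen contact. Here the structure has an O9-C3 distance of 2.04 Å. The forecast of 2.45 Å for O9-C3 turned out 0.41 Å too long.

Lengths give me one view, and bonding gives me another. By bond order is meant the Wiberg bond order in the IAO basis, by charge the IAO charge, at B3LYP-D3(BJ)/def2-SVP.

At the saddle point I find C4-C8 with a bond order of 0.38 at the transition state and O9-C3 with a bond order of 0.36. Among the bonds already present I find C4-N5 with a bond order of 1.38, C8-C3 with a bond order of 1.32 and N5-O9 with a bond order of 1.16.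

How far has each new bond come? C4-C8 has made 40% of its change in bond order. O9-C3 has made 39% of its change in bond order. At the transition state, C4-C8 and O9-C3 are about equally far along. On average the two forming bonds stand at 40% of their change in bond order at the transition state.

That leaves the place of the saddle point on the path. The blind forecast that the transition state would be early holds: the transition state is early.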